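What sits on the reacting atoms in `Clc1ccc([C:7]([CH:2]=[C:6]=[O:4])=[O:10])cc1.C[C:3]#[CH:1]>>C[c:3]1[c:6](=[O:4])[cH:2][c:7](-c2ccc(Cl)cc2)[o:10][cH:1]1`? C1 carries one hydrogen and C3 carries the methyl group, and these two atoms are the ends of a triple bond. On the other partner, C7 bears the chlorophenyl group and the carbonyl oxygen O10, C2 carries one hydrogen, and C6 is the central carbon of the ketene, double-bonded to O4. Two bonds form, O10-C1 and C6-C3. The product is a six-membered ring with one oxygen in it. The step drawn here, read from left to right, is a [4+2] cycloaddition of an alpha-oxoketene with an alkyne to a 4H-pyran-4-one.

What would the structures alone lead one to expect of the barrier? The forecaster reasoned that the two carbonyl groups would pull electron density away from C6. The methyl group on C3 should add electron density to the alkyne, and the chlorophenyl group should make its partner a little more reactive. The forecaster thought that the alkyne would be a stiff partner that would have to bend out of its linear framework. From these points alone the forecaster guessed a barrier. And what should the far end of the path look like? The forecaster reasoned that the cumulated ketene would be a high-energy group. It expected two new bonds and a delocalised ring to replace it and the triple bond, with a strongly downhill reaction energy.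

What has to be settled before a height can be quoted? What follows is electronic energy at ωB97M-V/def2-TZVP on geometries from B3LYP-D3(BJ)/def2-SVP in the gas phase wherever nothing else is named, with each barrier counted from the separated molecules. The saddle point comes with a 24.5 kcal/mol barrier in electronic energy above the separated molecules at ωB97M-V/def2-TZVP//B3LYP-D3(BJ)/def2-SVP in the gas phase. The blind forecast of 26.0 kcal/mol for the barrier in electronic energy above the separated molecules at ωB97M-V/def2-TZVP//B3LYP-D3(BJ)/def2-SVP in the gas phase lies 1.5 kcal/mol over the calculated value and counts as a hit.

Which terms does that bare number leave out? Zero-point energy is the vibrational energy that a molecule keeps even at its lowest level. With that term in place the calculation arrives at a 25.9 kcal/mol barrier in electronic energy with zero-point energy above the separated molecules at ωB97M-V/def2-TZVP//B3LYP-D3(BJ)/def2-SVP in the gas phase. Enthalpy is the next kind to ask about, and there the figure is a 25.3 kcal/mol barrier in enthalpy above the separated molecules at ωB97M-V/def2-TZVP//B3LYP-D3(BJ)/def2-SVP in the gas phase. For free energy the saddle point has a 37.4 kcal/mol barrier in free energy (harmonic, 1 atm) above the separated molecules at ωB97M-V/def2-TZVP//B3LYP-D3(BJ)/def2-SVP in the gas phase. Going from electronic energy to free energy (harmonic, 1 atm) at B3LYP-D3(BJ)/def2-SVP in the gas phase raises the barrier, counted from the separated molecules, by 12.9 kcal/mol. How much hangs on the treatment of the low modes? The calculation returns a 37.9 kcal/mol barrier in free energy (low modes after Grimme, 1 atm) above the separated molecules at ωB97M-V/def2-TZVP//B3LYP-D3(BJ)/def2-SVP in the gas phase. And how much hangs on the standard state? Here the computed figures are a 35.5 kcal/mol barrier in free energy (harmonic, 1 M) above the separated molecules at ωB97M-V/def2-TZVP//B3LYP-D3(BJ)/def2-SVP in the gas phase and a 36.0 kcal/mol barrier in free energy (low modes after Grimme, 1 M) above the separated molecules at ωB97M-V/def2-TZVP//B3LYP-D3(BJ)/def2-SVP in the gas phase.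

Where does the step lead? The path ends with a reaction energy of -52.3 kcal/mol in electronic energy between the minima at the two ends of the path at ωB97M-V/def2-TZVP//B3LYP-D3(BJ)/def2-SVP in the gas phase. Another figure is a reaction energy of -57.5 kcal/mol in electronic energy between the minima at the two ends of the path at B3LYP-D3(BJ)/def2-SVP in the gas phase. The separated molecules give a reaction energy of -55.3 kcal/mol in electronic energy between the separate, relaxed molecules of the two sides at ωB97M-V/def2-TZVP//B3LYP-D3(BJ)/def2-SVP in the gas phase. The blind forecast of -65.0 kcal/mol for the reaction energy in electronic energy between the separate, relaxed molecules of the two sides at ωB97M-V/def2-TZVP//B3LYP-D3(BJ)/def2-SVP in the gas phase lies 9.7 kcal/mol under the calculated value.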